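Let us put the ring on the board first: at the saddle point of `[CH:7]#[N+:1][NH-:4].COC(OC)[C:5]#[CH:6]>>COC(OC)[c:5]1[nH:4][n:1][cH:7][cH:6]1`, the reacting atoms C7, N1, N4, C5 and C6 form a ring of five atoms. The step drawn here, read from left to right, is a 1,3-dipolar cycloaddition of a nitrile imine to an alkyne. Now we read the left side. C7 carries one hydrogen and a triple bond to N1, N1 carries the positive formal charge, and N4, joined to N1, carries a hydrogen and the negative formal charge. In the other molecule, C5 bears the carbon with the two methoxy groups, and C6 is the alkyne end with its hydrogen. Two bonds must form to close the ring: C7-C6 is one new bond and N4-C5 is the other.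

We work with one set of geometries. The saddle point and the minima on both sides are optimised at B3LYP-D3(BJ)/def2-SVP, and each other level on our board is a single point on those geometries. That leaves us two questions. How high is this barrier at each level? And how far does the number differ from one level to another?

Before we write a number, energies are given in electronic energy at B3LYP-D3(BJ)/def2-SVP in the gas phase and a barrier is counted from the separated molecules, unless something else is named. The calculation starts us off with a barrier of 3.1 kcal/mol above the separated molecules, in electronic energy at B3LYP-D3(BJ)/def2-SVP in the gas phase. Our first single point carries a barrier of 3.9 kcal/mol above the separated molecules, in electronic energy at M06-2X/6-31G(d)//B3LYP-D3(BJ)/def2-SVP in the gas phase. Keeping that name and changing the basis set, we write down a barrier of 7.5 kcal/mol above the separated molecules, in electronic energy at M06-2X/def2-TZVP//B3LYP-D3(BJ)/def2-SVP in the gas phase. A third single point brings a barrier of 2.5 kcal/mol above the separated molecules, in electronic energy at PBE0-D3(BJ)/def2-SVP//B3LYP-D3(BJ)/def2-SVP in the gas phase. The fourth completes the column with a barrier of 8.6 kcal/mol above the separated molecules, in electronic energy at ωB97X-D/def2-TZVP//B3LYP-D3(BJ)/def2-SVP in the gas phase.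

What about the two ends of the path? How much energy separates them at each level? We begin a second column with a -114.7 kcal/mol reaction energy between the separate, relaxed molecules of the two sides, in electronic energy at B3LYP-D3(BJ)/def2-SVP in the gas phase. Beneath it we enter a -121.0 kcal/mol reaction energy between the separate, relaxed molecules of the two sides, in electronic energy at M06-2X/6-31G(d)//B3LYP-D3(BJ)/def2-SVP in the gas phase. The change of basis set gives us a -112.5 kcal/mol reaction energy between the separate, relaxed molecules of the two sides, in electronic energy at M06-2X/def2-TZVP//B3LYP-D3(BJ)/def2-SVP in the gas phase. The third single point supplies a -125.9 kcal/mol reaction energy between the separate, relaxed molecules of the two sides, in electronic energy at PBE0-D3(BJ)/def2-SVP//B3LYP-D3(BJ)/def2-SVP in the gas phase. The column closes with a -114.8 kcal/mol reaction energy between the separate, relaxed molecules of the two sides, in electronic energy at ωB97X-D/def2-TZVP//B3LYP-D3(BJ)/def2-SVP in the gas phase.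

Now we return to the barrier and set each single point against the level of the geometry, in the same order. We start with the first entry: from B3LYP-D3(BJ)/def2-SVP to M06-2X/6-31G(d)//B3LYP-D3(BJ)/def2-SVP the barrier, counted from the separated molecules, moves by 0.8 kcal/mol: the two values count as about the same; both barriers are in electronic energy in the gas phase. With the second basis set, from B3LYP-D3(BJ)/def2-SVP to M06-2X/def2-TZVP//B3LYP-D3(BJ)/def2-SVP the barrier, counted from the separated molecules, rises by 4.4 kcal/mol; both barriers are in electronic energy in the gas phase. On to the third single point, where from B3LYP-D3(BJ)/def2-SVP to PBE0-D3(BJ)/def2-SVP//B3LYP-D3(BJ)/def2-SVP the barrier, counted from the separated molecules, moves by 0.6 kcal/mol: the two values count as about the same; both barriers are in electronic energy in the gas phase. And for the fourth, from B3LYP-D3(BJ)/def2-SVP to ωB97X-D/def2-TZVP//B3LYP-D3(BJ)/def2-SVP the barrier, counted from the separated molecules, rises by 5.5 kcal/mol; both barriers are in electronic energy in the gas phase.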